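Read the groups off the drawing: `CC(=O)/[CH:2]=[N+:4](/C)[O-:5].C/[CH:6]=[CH:1]/CO>>CC(=O)[C@H:2]1[N:4](C)[O:5][C@@H:1](CO)[C@@H:6]1C`. On the left, C2 carries an acetyl group and a hydrogen, and it is double-bonded to N4. N4 carries a methyl group and O5, with a positive formal charge on N4 and a negative one on O5. In the other molecule, a double bond joins C6, which carries a methyl group, to C1, which carries a hydroxymethyl group, and the two groups are drawn trans.

The right side carries no formal charges and has a five-membered ring. In that ring, O5 sits between N4 and C1, and C6 sits between C1 and C2. Two bonds form: C2-C6 and O5-C1. C2-N4 drops to a single bond. C6-C1 drops to a single bond. The acetyl group, the hydroxymethyl group and both methyl groups come through unchanged. The drawing also fixes the configuration at C2, C6 and C1.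

The step drawn here, read from left to right, is a 1,3-dipolar cycloaddition of a nitrone to an alkene.

The computed path runs through an endo transition state, with methyl as the reference group on the alkene and the carbonyl group on C2 s-trans; the reacting atoms form a ring of five atoms there.

Now the path, from the reactant end to the product end. Unless something else is named, barriers are counted from the complex of the two partners and given in electronic energy, in the gas phase, at B3LYP-D3(BJ)/def2-SVP. The bond orders are of Wiberg's kind, in the IAO basis and the charges are IAO charges.

Take the pairs C2 with C6 and O5 with C1: at 2% of the stretch of the path in which the bonds change, the electronic energy at B3LYP-D3(BJ)/def2-SVP in the gas phase is 8.0 kcal/mol above the complex of the two partners, with C2-C6 at 2.66 Å (bond order 0.06), O5-C1 at 2.61 Å (0.05).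

Where does the transition state lie? The transition state lies at 50% of the stretch of the path in which the bonds change.

How high is the barrier to reach it? The climb comes out as a 19.8 kcal/mol barrier in electronic energy above the complex of the two partners at B3LYP-D3(BJ)/def2-SVP in the gas phase, and as a 21.5 kcal/mol barrier in electronic energy above the complex of the two partners at ωB97M-V/def2-TZVP//B3LYP-D3(BJ)/def2-SVP in the gas phase.

How far have the two forming bonds come at the transition state? At the transition state the two forming bonds stand, on average, at 42% of their change in bond order; under 40% counts as early and over 60% as late, so it is central; the per cent of the stretch measures something else, the place on the way. Along the path the bonds change in one stage.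

Now back to C2-C6 and O5-C1: at 98% of the stretch of the path in which the bonds change, the electronic energy at B3LYP-D3(BJ)/def2-SVP in the gas phase is 7.0 kcal/mol below the complex of the two partners, with C2-C6 at 1.59 Å (bond order 0.93), O5-C1 at 1.58 Å (0.84). The point at 98% of that stretch is not the path's end: its energy stands 8.8 kcal/mol above the minimum at the product end of the path. The calculation gives the step a reaction energy of -15.8 kcal/mol in electronic energy between the minima at the two ends of the path at B3LYP-D3(BJ)/def2-SVP in the gas phase. For steps much like this one the more reliable ωB97M-V/def2-TZVP puts the reaction energy about 8 kcal/mol lower than B3LYP-D3(BJ)/def2-SVP does, which would make it about -24 kcal/mol for this step.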